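`c1ccc(O/[CH:6]=[CH:4]/[O:8][CH2:9][C:7]#[CH:1])cc1>>c1ccc(O[C@@H:6]([CH:1]=[C:7]=[CH2:9])[CH:4]=[O:8])cc1`

`N#Cc1cccc(/[CH:6]=[CH:4]/[O:8][CH2:9][C:7]#[CH:1])c1>>N#Cc1cccc([C@@H:6]([CH:1]=[C:7]=[CH2:9])[CH:4]=[O:8])c1`

The two reactions shown share their class: either one, taken from left to right as drawn, is a propargyl Claisen-type [3,3]-sigmatropic rearrangement to an allene.

Same in the phenoxy member and the 3-cyanophenyl member alike: six labelled atoms, strung C6, C4, O8, C9, C7, C1 on the left-hand side. On that side each molecule is an open chain: C6 and C4 share a double bond, O8 links C4 to the methylene carbon C9, and C9 carries a terminal alkyne, C7 triple-bonded to C1. On the right-hand side each molecule is an aldehyde with an allene attached at C6: C4 and O8 make the carbonyl, and C1, C7 and C9 make the allene, with C9 as its methylene end. Bond bookkeeping, the same for both members: the right-hand side has the new bond C6-C1, and O8-C9 is gone. Of the bonds that remain, C4-O8 rises to a double bond, C9-C7 rises to a double bond, C6-C4 drops to a single bond and C7-C1 drops to a double bond. The one changed group sits directly on C6 on both sides, on an atom whose bonds change. In the phenoxy member it is the phenoxy group, attached through its oxygen. In the 3-cyanophenyl member it is the 3-cyanophenyl group, attached through a ring carbon, with its cyano group further off, at the ring position meta to that carbon.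

Structures are not part of the comparison: reactants and products are those optimised at B3LYP-D3(BJ)/def2-SVP for both levels; two reaction energies within 1.0 kcal/mol of each other are too close to call; otherwise the more negative one is named as the lower; for both members the reaction energy is taken between the reactant and the product, each at its lowest located minimum, right-hand side less left-hand side; what is compared throughout is the electronic reaction energy in the gas phase.

At B3LYP-D3(BJ)/def2-SVP, -25.3 kcal/mol is computed as the reaction energy of the phenoxy member, -19.5 kcal/mol as that of the 3-cyanophenyl member: a difference of 5.8 kcal/mol, and the phenoxy member lies lower.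

For the reaction energy at ωB97M-V/def2-TZVP the calculation returns -24.5 kcal/mol for the phenoxy member and -19.3 kcal/mol for the 3-cyanophenyl member; the phenoxy member's reaction energy is the lower of the two, by 5.2 kcal/mol.

The difference, the 3-cyanophenyl member's reaction energy less the phenoxy member's, is itself a reaction energy: that of a formal exchange, the 3-cyanophenyl member's reaction run forwards and the phenoxy member's run backwards.

The shifts from B3LYP-D3(BJ)/def2-SVP to ωB97M-V/def2-TZVP are +0.8 kcal/mol (the phenoxy member) and +0.2 kcal/mol (the 3-cyanophenyl member); the difference reads +5.8 kcal/mol at B3LYP-D3(BJ)/def2-SVP and +5.2 kcal/mol at ωB97M-V/def2-TZVP and so changes by 0.6 kcal/mol.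

In this class, where 79 pairs of 54 reactions are counted, one reaction energy shifts by 0.8 kcal/mol and a pair's difference by 0.7 kcal/mol (median sizes); in eight pairs out of ten the difference changes by 1.4 kcal/mol at most; a lower member is named at B3LYP-D3(BJ)/def2-SVP in 69 pairs; at ωB97M-V/def2-TZVP that member stays lower in 65, gives way in none, and the call is too close in 4; this pair was itself counted.

If the pair is a new one of this class, take the difference as it stands at B3LYP-D3(BJ)/def2-SVP and use that value at ωB97M-V/def2-TZVP: eight pairs out of ten stay within 1.4 kcal/mol; the ranking is kept in 65 of 69 ranked pairs; for a single reaction energy the median shift is 0.8 kcal/mol, above the difference's 0.7 kcal/mol yet under two times that; the accuracy of either level is not what these counts test.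

This pair's own difference changes by 0.6 kcal/mol between the two settings, within the rule's 1.4 kcal/mol; the phenoxy member stays the lower member, at B3LYP-D3(BJ)/def2-SVP and at ωB97M-V/def2-TZVP.

How often such an estimate holds was counted on some computed cases of the class; for further cases it may hold less often.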